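`C=[CH2:9].C[N:4](O)[C:7]#N`

Step to keep straight, starting from the groups on the reacting atoms as drawn: N4 carries a methyl group, a hydroxyl group and C7, the carbon of a cyano group, and C9 is one carbon of ethene, with H9 and one other hydrogen on it: `C=[CH2:9].C[N:4](O)[C:7]#N>>C[NH:4]O.C=[CH:9][C:7]#N`. A carbon-carbon bond forms, a hydrogen-nitrogen bond forms, a carbon-hydrogen bond breaks and a carbon-nitrogen bond breaks: this pattern the step shares with the other members of its class, steps that start from two molecules, all from a public data set, all recomputed alike. The class takes in which changing bonds share an atom and leaves out all else in a structure; in size the members go up to 10 non-hydrogen atoms. Ethene, `C=[CH2:9]`, has nothing but hydrogen on its two carbons. The nitrogen compound `C[N:4](O)[C:7]#N` has no hydrogen on N4, and C7 has none either: its only neighbours are N4 and the terminal nitrogen, to which it is triple-bonded. C9-H9 breaks, taking H9 off the alkene carbon, and N4-C7 breaks, taking the cyano group off the nitrogen. At the saddle point C9, H9, N4 and C7 form a ring of four atoms, in that order round the ring. C7-C9 forms, and C9 in `C=[CH:9][C:7]#N`, acrylonitrile, now bears the cyano group; N4-H9 forms, and N4 in `CNO` now bears H9 beside its methyl and hydroxyl groups. Counted from the separated molecules: electronic energies, gas phase, geometries from B3LYP-D3(BJ)/def2-SVP throughout. -4.8 kcal/mol: by so much this step's barrier moves from B3LYP/def2-SVP, 72.7 kcal/mol, to B3LYP-D3(BJ)/def2-SVP, 67.9 kcal/mol. Eight of ten of the 130 steps of its class computed alike show a move between -7.7 kcal/mol and -4.8 kcal/mol, with a median of -6.1 kcal/mol: this step lies at the upper edge of that span. An estimate for a next step of the class computed alike: its barrier at B3LYP/def2-SVP and the class's median on top, 1.6 kcal/mol either way, for the barrier at B3LYP-D3(BJ)/def2-SVP; eight of ten or more of the counted steps bear that out. If nothing is added, this step's barrier at B3LYP/def2-SVP is 4.8 kcal/mol off the one at B3LYP-D3(BJ)/def2-SVP; the sum with the median, 66.6 kcal/mol, is 1.3 kcal/mol off, within the allowance. The 130 steps counted include this step.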